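`COC(=O)C[N+:1]([B-:8](F)(F)[CH2:5][CH:4]=[CH2:2])=[CH2:9]`

What does one group on N1 do to the barrier of this step and to the two bonds that change in it? Let us put the step on the board, with a (methoxycarbonyl)methyl group on N1: `COC(=O)C[N+:1]([B-:8](F)(F)[CH2:5][CH:4]=[CH2:2])=[CH2:9]>>COC(=O)C[N:1]([B:8](F)F)[CH2:9][CH2:2][CH:4]=[CH2:5]`. Reading the drawing, C2-C9 forms, C5-B8 breaks, N1-C9 and C2-C4 each drop to a single bond, and C4-C5 rises to a double bond. Counting round from N1 through C9, C2, C4, C5 and B8, we get a ring of six atoms. Now we change one thing, and write the partner with a difluoromethyl group in that same place: `C=CC[B-](F)(F)[N+](=C)C(F)F`.

N1 keeps its three neighbours through the step, and two of them are reacting atoms: C9 takes on the new bond and B8 gives up the old one. The changed group is thus one atom removed from both C9 and B8. How far does that reach into the barrier? Does it show at C2-C9, at C5-B8, or at both? And how evenly do the two bonds change in each member?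

Before we name any energy, we fix our terms: the level is ωB97M-V/def2-TZVP//B3LYP-D3(BJ)/def2-SVP in the gas phase, the energies are given in electronic energy and a barrier is counted from the reactant at its lowest located minimum, unless something else is named. The members are compared by their boat transition states, and the chair ones are left out. In the calculation, going from the (methoxycarbonyl)methyl member to the difluoromethyl member lowers the barrier in electronic energy above the reactant at its lowest located minimum at ωB97M-V/def2-TZVP//B3LYP-D3(BJ)/def2-SVP in the gas phase by 4.9 kcal/mol, from 13.7 kcal/mol to 8.8 kcal/mol.

Now we look at the two saddle points, one bond at a time. We take the new bond at C9 to begin with. In the optimised structures, C2-C9 at the transition state of the difluoromethyl member, 2.20 Å, is longer than that bond at the transition state of the (methoxycarbonyl)methyl member, 2.13 Å. Then we cross the ring to B8, where the old bond is going. On that side, the computed geometry says that C5-B8 at the transition state of the difluoromethyl member, 1.78 Å, is shorter than that bond at the transition state of the (methoxycarbonyl)methyl member, 1.88 Å.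

For what comes next, bond orders are Wiberg bond orders in the IAO basis, at B3LYP-D3(BJ)/def2-SVP. How far have the two bonds come? The mean share of their change in bond order that the two forming and breaking bonds have made at the transition state of the (methoxycarbonyl)methyl member, 40%, is larger than that at the transition state of the difluoromethyl member, 32%, and the transition state is early in both members. How evenly do they move? Here the calculation has it that the synchronicity at the transition state of the (methoxycarbonyl)methyl member, 0.92, is larger than that at the transition state of the difluoromethyl member, 0.83. And where does the step end? For the whole step, the reaction energy in electronic energy between the reactant and the product, each at its lowest located minimum at ωB97M-V/def2-TZVP//B3LYP-D3(BJ)/def2-SVP in the gas phase for the (methoxycarbonyl)methyl member, -27.6 kcal/mol, is higher than that for the difluoromethyl member, -35.9 kcal/mol.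

Does the C5-B8 distance at the transition state go along with the barrier here?

In this pair the lower barrier in electronic energy above the reactant at its lowest located minimum at ωB97M-V/def2-TZVP//B3LYP-D3(BJ)/def2-SVP in the gas phase goes with the shorter C5-B8 distance at the transition state.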